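The task is to follow the step `CCCC1([S@H+:6][Si-:2](C)C)CC1>>CCCC1([S:6][SiH:2](C)C)CC1` from the reactant end of its path to the product end, and to say how high its barrier stands and where its transition state lies.

Si2-H6 has to form and S6-H6 has to break. In the reactant, `CCCC1([SH+:6][Si-:2](C)C)CC1`, S6 has three neighbours: H6, Si2 and a carbon of a three-membered ring. That ring carbon also bears a propyl chain. Si2 has three neighbours as well, namely S6 and the carbons of two methyl groups. The drawing puts a formal positive charge on S6 and a formal negative charge on Si2. In the product, `CCCC1([S:6][SiH:2](C)C)CC1`, neither atom carries a formal charge. S6 now has two neighbours, Si2 and the ring carbon. Si2 has four: S6, the former H6 and the carbons of the two methyl groups. The three-membered ring and the propyl chain are drawn alike on both sides of the arrow. S6 and Si2 are joined on both sides as well, so H6 moves between two atoms bonded to one another.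

As drawn, from left to right, this step is a shift of a hydrogen from sulfur to silicon in the Lewis adduct of a silylene with a single thiol molecule, the second half of the insertion into the S-H bond, computed in the gas phase.

The shift of H6 can be followed through two distances and two bond orders, taken at points along the path. Bond orders are Wiberg bond orders in the IAO basis. Unless something else is named, an energy here is an electronic energy at B3LYP-D3(BJ)/def2-SVP in the gas phase and a barrier is counted from the minimum at the reactant end of the path.

For H6 and its two neighbours Si2 and S6, once 2% of the stretch of the path in which the bonds change lies behind, the electronic energy at B3LYP-D3(BJ)/def2-SVP in the gas phase has come to 5.0 kcal/mol above the minimum at the reactant end of the path; Si2-H6 measures 2.41 Å (bond order 0.05), S6-H6 measures 1.36 Å (0.92). The path runs in one stage.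

Where does the transition state lie? 64% of the stretch of the path in which the bonds change lies before the transition state.

How far have the two changing bonds come at that saddle point, taken over both? Early or late is judged here by the bond orders: on average the two forming and breaking bonds have come 56% of their way at the transition state (early under 40%, late over 60%), which makes it central; the place on the way, in per cent of the stretch, is a second measure.

How high is the saddle point? The calculation gives a barrier of 7.8 kcal/mol in electronic energy above the minimum at the reactant end of the path at B3LYP-D3(BJ)/def2-SVP in the gas phase. Beside it stands a barrier of 12.0 kcal/mol in electronic energy above the minimum at the reactant end of the path at ωB97M-V/def2-TZVP//B3LYP-D3(BJ)/def2-SVP in the gas phase.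

Turning again to Si2-H6 and S6-H6, once 98% of the stretch of the path in which the bonds change lies behind, the electronic energy at B3LYP-D3(BJ)/def2-SVP in the gas phase has come to 0.6 kcal/mol above the minimum at the reactant end of the path; Si2-H6 measures 1.51 Å (bond order 0.85), S6-H6 measures 2.06 Å (0.10).

From the point at 98% of that stretch the energy has 55.8 kcal/mol yet to fall to the minimum at the product end of the path. The step has a reaction energy of -55.2 kcal/mol in electronic energy between the minima at the two ends of the path at B3LYP-D3(BJ)/def2-SVP in the gas phase.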